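`C/[N:5]=[C:8](\C)[O:4][C:1](=O)c1cc(F)cc(F)c1`

Drawing first. In the reactant, N5 carries a methyl group and is double-bonded to C8. C8 also carries a methyl group and is singly bonded to O4. O4 links C8 to C1, a carbonyl carbon whose other substituent is a phenyl ring with two fluorine atoms. The reaction as drawn: `C/[N:5]=[C:8](\C)[O:4][C:1](=O)c1cc(F)cc(F)c1>>C[N:5]([C:8](C)=[O:4])[C:1](=O)c1cc(F)cc(F)c1`.

As drawn, from left to right, this step is a Mumm rearrangement.

The new bond is N5-C1, and O4-C1 breaks. C8-O4 rises to a double bond, and C8-N5 drops to a single bond. In the product, N5 bears the methyl group, C8 and C1.

The forecaster pictured C1 moving between the two heteroatoms through a cyclic transition state. The forecaster reasoned that the nitrogen would have to bend and pyramidalize while C1 turned tetrahedral-like, and that this would cost energy. The forecaster expected the electron-poor ring to make C1 a good electrophile. It judged the imine nitrogen a moderately good nucleophile. It reasoned that the departing oxygen would be gaining double-bond character during the transfer, so the electron flow would be well matched. The forecaster concluded that these features would soften the cost without removing it. The step itself should run downhill, with a strong carbonyl between C8 and O4 and two amide-type interactions in the product. The forecaster reasoned that these would replace a weaker carbon-nitrogen double bond and a carbon-oxygen single bond. It thought that the electron-poor aryl group would trim the gain slightly.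

Now for energies: barriers are counted from the reactant at its lowest located minimum; unless something else is named they are given in electronic energy, in the gas phase, at ωB97M-V/def2-TZVP//B3LYP-D3(BJ)/def2-SVP.

The calculation gives a barrier in electronic energy above the reactant at its lowest located minimum at ωB97M-V/def2-TZVP//B3LYP-D3(BJ)/def2-SVP in the gas phase that comes to 21.3 kcal/mol.

The blind forecast of 27.0 kcal/mol for the barrier in electronic energy above the reactant at its lowest located minimum at ωB97M-V/def2-TZVP//B3LYP-D3(BJ)/def2-SVP in the gas phase came out 5.7 kcal/mol too high.

The minimum at the reactant end of the path is a starting point of its own, and counting from there the step has a barrier in electronic energy above the minimum at the reactant end of the path at ωB97M-V/def2-TZVP//B3LYP-D3(BJ)/def2-SVP in the gas phase that comes to 18.4 kcal/mol.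

Next, the level of theory.

On the geometries optimised at B3LYP-D3(BJ)/def2-SVP, the saddle point's and those of the minima on both sides, the barrier in electronic energy above the reactant at its lowest located minimum in the gas phase comes to 20.6 kcal/mol at B3LYP-D3(BJ)/def2-SVP, 20.9 kcal/mol at B3LYP-D3(BJ)/6-31G(d), 19.2 kcal/mol at PBE0-D3(BJ)/def2-SVP, 19.1 kcal/mol at PBE0-D3(BJ)/def2-TZVP and 21.3 kcal/mol at ωB97M-V/def2-TZVP.

Now each shift against the level of the geometries.

Going from B3LYP-D3(BJ)/def2-SVP to B3LYP-D3(BJ)/6-31G(d)//B3LYP-D3(BJ)/def2-SVP, in electronic energy in the gas phase, moves the barrier, counted from the reactant at its lowest located minimum, by 0.3 kcal/mol, which counts as about the same.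

Going from B3LYP-D3(BJ)/def2-SVP to PBE0-D3(BJ)/def2-SVP//B3LYP-D3(BJ)/def2-SVP, in electronic energy in the gas phase, lowers the barrier, counted from the reactant at its lowest located minimum, by 1.4 kcal/mol.

Going from B3LYP-D3(BJ)/def2-SVP to PBE0-D3(BJ)/def2-TZVP//B3LYP-D3(BJ)/def2-SVP, in electronic energy in the gas phase, lowers the barrier, counted from the reactant at its lowest located minimum, by 1.5 kcal/mol.

Solvent comes last, with two continuum models for each of two solvents.

Going from the gas phase to a conductor-like polarizable continuum model of acetonitrile at B3LYP-D3(BJ)/def2-SVP, in electronic energy, lowers the barrier, counted from the reactant at its lowest located minimum, by 2.4 kcal/mol, and going from the gas phase to the SMD (solvation model based on density) continuum model of acetonitrile at B3LYP-D3(BJ)/def2-SVP, in electronic energy, lowers the barrier, counted from the reactant at its lowest located minimum, by 2.8 kcal/mol.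

For the other solvent, going from the gas phase to a conductor-like polarizable continuum model of toluene at B3LYP-D3(BJ)/def2-SVP, in electronic energy, lowers the barrier, counted from the reactant at its lowest located minimum, by 1.2 kcal/mol, and going from the gas phase to the SMD (solvation model based on density) continuum model of toluene at B3LYP-D3(BJ)/def2-SVP, in electronic energy, lowers the barrier, counted from the reactant at its lowest located minimum, by 2.2 kcal/mol.

Last, where the step leads.

The step has a reaction energy of -15.2 kcal/mol in electronic energy between the minima at the two ends of the path at ωB97M-V/def2-TZVP//B3LYP-D3(BJ)/def2-SVP in the gas phase.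

The calculation adds a reaction energy of -16.7 kcal/mol in electronic energy between the minima at the two ends of the path at B3LYP-D3(BJ)/def2-SVP in the gas phase.

The same step shows a reaction energy of -14.1 kcal/mol in electronic energy between the separate, relaxed molecules of the two sides at ωB97M-V/def2-TZVP//B3LYP-D3(BJ)/def2-SVP in the gas phase.

The blind forecast of -19.0 kcal/mol for the reaction energy in electronic energy between the separate, relaxed molecules of the two sides at ωB97M-V/def2-TZVP//B3LYP-D3(BJ)/def2-SVP in the gas phase came out 4.9 kcal/mol too low.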